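`COC(=O)[C:4]1=[C:3](c2cccc(Cl)c2)[N:7](C)[C:2](=[O:8])[C:10]1=[O:5]>>COC(=O)[C:4](/[C:3](c1cccc(Cl)c1)=[N:7]/C)=[C:10]=[O:5].[C-:2]#[O+:8]`

`COC(=O)[C:4]1=[C:3](C(F)(F)F)[N:7](C)[C:2](=[O:8])[C:10]1=O>>COC(=O)[C:4](/[C:3](C(F)(F)F)=[N:7]/C)=[C:10]=O.[C-:2]#[O+:8]`

Taken from left to right as drawn, the one reaction is a loss of carbon monoxide from a pyrrole-2,3-dione to an imidoylketene and so is the other.

The 3-chlorophenyl member and the trifluoromethyl member share their skeleton: each starts from a five-membered ring and ends as an open chain, the imidoylketene, plus a separate molecule of carbon monoxide. Going round the ring on the left-hand side: C4, C3, N7, C2, C10, then back to C4. C4 and C3 share the ring's carbon-carbon double bond, and C2 and C10 are both carbonyl carbons, with O8 on C2.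

The changes are the same in both members. N7-C2 breaks and C2-C10 breaks, so the ring is open and C2 stands alone with O8 as carbon monoxide, where C2-O8 is drawn as a triple bond. N7-C3 rises to a double bond. C4-C3 drops to a single bond. C10-C4 rises to a double bond, which makes C10 the ketene carbon. No pair of atoms is newly joined.

The one changed group is the substituent on C3: 3-chlorophenyl in one member, trifluoromethyl in the other. It sits on C3 on both sides, directly on an atom whose bonds change. N7-C3 and C4-C3 both end there. C3 separates it from N7 and C4, and C2 and C10 lie one bond beyond those two.

What is compared throughout is the electronic reaction energy in the gas phase; structures are not part of the comparison: reactants and products are those optimised at B3LYP-D3(BJ)/def2-SVP for both levels; a difference of 1.0 kcal/mol or less is too close to call; above that, the lower reaction energy is the more negative or less positive one; both reaction energies are defined alike: the difference between the separate, relaxed molecules of the two sides, with the left-hand side subtracted.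

At M06-2X/def2-TZVP the 3-chlorophenyl member shows a reaction energy of 28.8 kcal/mol, the trifluoromethyl member one of 23.8 kcal/mol: the trifluoromethyl member is lower in reaction energy by 5.0 kcal/mol.

The 3-chlorophenyl member's reaction energy at ωB97M-V/def2-TZVP amounts to 28.6 kcal/mol, the trifluoromethyl member's to 24.4 kcal/mol: the trifluoromethyl member is lower in reaction energy by 4.2 kcal/mol.

The trifluoromethyl member's reaction energy less the 3-chlorophenyl member's equals the energy of an exchange on paper, in which the trifluoromethyl member's reaction runs forwards and the 3-chlorophenyl member's backwards.

From M06-2X/def2-TZVP to ωB97M-V/def2-TZVP, -0.2 kcal/mol is the shift of the 3-chlorophenyl member's reaction energy and +0.6 kcal/mol that of the trifluoromethyl member's: the difference goes from -5.0 kcal/mol to -4.2 kcal/mol, a change of 0.8 kcal/mol.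

From 139 reactions of this class 202 pairs were formed and counted: by size, reaction energies shift by 0.3 kcal/mol in the median and differences change by 0.3 kcal/mol; eight in ten differences change by no more than 0.7 kcal/mol; 144 pairs can be ranked at M06-2X/def2-TZVP, and at ωB97M-V/def2-TZVP the ranking is unchanged in 136, reversed in none and lost, as too close, in 8; this pair was itself counted.

If a further pair from the class is to be judged, the difference at M06-2X/def2-TZVP serves as the estimate at ωB97M-V/def2-TZVP, to within 0.7 kcal/mol eight times out of ten; of the 144 ranked pairs the ranking survives in 136; for a single reaction energy the median shift, 0.3 kcal/mol, is not above the 0.3 kcal/mol by which a difference changes; whether either level is right in itself, these counts do not say.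

In this pair the difference changes by 0.8 kcal/mol, outside the rule's 0.7 kcal/mol; and the trifluoromethyl member keeps the lower reaction energy from M06-2X/def2-TZVP to ωB97M-V/def2-TZVP.

How often such an estimate holds was counted on some computed cases of the class; for further cases it may hold less often.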